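On seeing `CC[O-:2].C[S:9](=O)(=O)[N:1]1C[CH2:7]1>>CC[O:2][CH2:7]C[N-:1][S:9](C)(=O)=O`, the forecaster thought of an oxygen anion attacking a ring carbon from the back side. The step drawn here, read from left to right, is a ring opening of an aziridine by an anionic nucleophile. Partner A is `CC[O-:2]`, which bears O2, and partner B is `C[S:9](=O)(=O)[N:1]1C[CH2:7]1`, which bears N1, C7 and S9.

Before any energy, here is what the drawing itself gives. O2 carries the negative charge of partner A, and partner B is neutral as drawn. The ring of partner B has three atoms. N1 and C7 belong to that ring, and S9 hangs on N1 with its two oxygens and a methyl group. C7 carries two hydrogens and no other substituent. Going across the arrow, O2-C7 forms and C7-N1 breaks. The ring is open in the product, and the negative charge stands on N1, still bonded to S9.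

The forecaster reasoned from the two ends of this displacement. It judged the oxygen anion to be a strong, hard nucleophile. The forecaster argued that the sulfonyl group would spread the incoming charge over its two oxygens and would make the nitrogen a good leaving group. Opening the small ring should lower the barrier further, compared with a similar substitution on an open chain. The forecaster also reasoned that a polar continuum would hold the localised charge of the anion more strongly than the spread-out charge of the transition state, and that this would raise the barrier somewhat. It weighed these effects and settled on a figure for the barrier.

For the geometry, the forecaster pictured a concerted displacement at a saturated carbon. The new carbon-oxygen contact should still be clearly longer than a normal single bond, and the ring bond should be stretched well beyond its starting value. The forecaster reasoned that a strongly exothermic step should reach its transition state fairly early. It concluded that the transition state would be early, with bond breaking only moderately advanced.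

Now the calculation. The path runs in one stage, and the saddle point has a single imaginary frequency of 567i cm-1. The ring bond under attack starts with C7-N1 at 1.48 Å at the reactant end of the path, and the optimised saddle point has C7-N1 at 1.77 Å at the transition state. The forecast of 2.00 Å for C7-N1 is 0.23 Å longer than the calculated value. Turning to the new bond, the same structure holds O2-C7 at 2.22 Å. The forecast of 2.05 Å for O2-C7 is 0.17 Å shorter than the calculated value. The product has O2-C7 at 1.42 Å at the product end of the path.

Next, how far the bonds have come. For the numbers on this, charges are IAO charges and bond orders are Wiberg bond orders in the IAO basis, at B3LYP-D3(BJ)/ma-def2-SVP (with p functions on hydrogen). The saddle point carries O2-C7 with a bond order of 0.23 at the transition state, C7-N1 with a bond order of 0.61 and S9-N1 with a bond order of 0.89. O2-C7 stands at 24% of its change in bond order, and C7-N1 stands at 37% of its change in bond order. On average the two forming and breaking bonds stand at 30% of their change in bond order. On the position of the transition state, the blind forecast that the transition state would be early holds: this is an early transition state.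

What about the electrons? Of the two frontier pairings, the gap from the HOMO of partner B to the LUMO of partner A at B3LYP-D3(BJ)/ma-def2-SVP (with p functions on hydrogen), 8.6 eV, is larger than the gap from the HOMO of partner A to the LUMO of partner B at B3LYP-D3(BJ)/ma-def2-SVP (with p functions on hydrogen), 5.0 eV. At the saddle point, partner A has given up 0.20 e of charge at the transition state, and partner B has taken up 0.20 e of charge at the transition state. On the attacking oxygen, the calculation has -1.02 e on O2 at the reactant end of the path and then -0.86 e on O2 at the transition state. On the ring nitrogen, the corresponding values are -0.52 e on N1 at the reactant end of the path and -0.69 e on N1 at the transition state. The attacked carbon carries -0.16 e on C7 at the reactant end of the path and then -0.08 e on C7 at the transition state.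

On to the energies: unless something else is named, an energy here is an electronic energy at ωB97M-V/def2-TZVP on geometries from B3LYP-D3(BJ)/ma-def2-SVP (with p functions on hydrogen) in a conductor-like polarizable continuum model of methanol, and a barrier is counted from the separated molecules; the geometries were optimised in that medium too. What does it cost to reach the saddle-point geometry? Split over the partners, the electronic distortion energy of partner A at B3LYP-D3(BJ)/ma-def2-SVP (with p functions on hydrogen) in a conductor-like polarizable continuum model of methanol, 0.1 kcal/mol, is smaller than that of partner B, 15.0 kcal/mol. Against that cost stands an electronic interaction energy of -7.0 kcal/mol between the two distorted partners at the transition state at B3LYP-D3(BJ)/ma-def2-SVP (with p functions on hydrogen) in a conductor-like polarizable continuum model of methanol. The 0.1 kcal/mol of electronic energy to distort partner A, the 15.0 kcal/mol of electronic energy to distort partner B and the electronic interaction energy of -7.0 kcal/mol between them add up to the barrier of 8.1 kcal/mol in electronic energy above the separated molecules at B3LYP-D3(BJ)/ma-def2-SVP (with p functions on hydrogen) in a conductor-like polarizable continuum model of methanol.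

For the whole step, the calculation has a reaction energy in electronic energy between the separate, relaxed molecules of the two sides at ωB97M-V/def2-TZVP//B3LYP-D3(BJ)/ma-def2-SVP (with p functions on hydrogen) in a conductor-like polarizable continuum model of methanol that comes to -44.9 kcal/mol. Now the effect of the medium on the climb. Going from the gas phase to a conductor-like polarizable continuum model of methanol at B3LYP-D3(BJ)/ma-def2-SVP (with p functions on hydrogen), both on the geometries optimised in a conductor-like polarizable continuum model of methanol, in electronic energy, raises the barrier, counted from the separated molecules, by 22.5 kcal/mol. And the height of the barrier across the functionals? With the saddle point and the minima on both sides kept as optimised at B3LYP-D3(BJ)/ma-def2-SVP (with p functions on hydrogen), the barrier in electronic energy above the separated molecules in a conductor-like polarizable continuum model of methanol comes to 8.1 kcal/mol at B3LYP-D3(BJ)/ma-def2-SVP (with p functions on hydrogen), 9.3 kcal/mol at M06-2X/def2-TZVP, 7.1 kcal/mol at PBE0-D3(BJ)/def2-TZVP, 8.6 kcal/mol at ωB97X-D/def2-TZVP and 7.3 kcal/mol at ωB97M-V/def2-TZVP. The blind forecast of 14.0 kcal/mol for the barrier in electronic energy above the separated molecules at ωB97M-V/def2-TZVP//B3LYP-D3(BJ)/ma-def2-SVP (with p functions on hydrogen) in a conductor-like polarizable continuum model of methanol lies 6.7 kcal/mol over the calculated value.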